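`C[n:5]1[n:6][n:3][c:2](-c2ccc([N+](=O)[O-])cc2)[n:7]1`

Two groups sit on the reacting atoms of this tetrazole, a methyl group on N5 and a para-nitrophenyl group on C2, and the reaction as drawn is `C[n:5]1[n:6][n:3][c:2](-c2ccc([N+](=O)[O-])cc2)[n:7]1>>C[N-:5][N+:7]#[C:2]c1ccc([N+](=O)[O-])cc1.[N:6]#[N:3]`. The step drawn here, read from left to right, is a loss of dinitrogen from a 2-substituted tetrazole to a nitrile imine. The reactant holds a five-membered ring of four nitrogen atoms and one carbon, in the sequence N5, N6, N3, C2, N7. N6 and N3 are bonded to each other and bear no substituent, and neither does N7, the ring atom that links C2 to N5. The nitro group stands para to the phenyl carbon that is bonded to C2. Two bonds break, C2-N3 and N5-N6, and these are the two bonds that tie the N6-N3 unit to the rest of the ring. With both gone, N6 and N3 stand apart as dinitrogen, a molecule drawn with a triple bond between them. The other product is an open chain with N7 as its middle atom. On one side of N7 is C2, reached through a bond drawn as triple, and on the other side is N5, reached through a single bond. The drawing gives N7 a formal positive charge and N5 a formal negative charge, and these two charges cancel. The zero of every barrier is the reactant at its lowest located minimum; the barriers told here are electronic energies, all at B3LYP-D3(BJ)/def2-SVP; every structure stays as optimised in the gas phase; a solvent model changes the energy alone. From the gas phase to a conductor-like polarizable continuum model of acetonitrile this step's barrier goes from 44.0 kcal/mol to 47.0 kcal/mol; that makes a shift of +3.0 kcal/mol. In the class as counted, 274 steps, the same change of medium shifts the barrier by +3.0 kcal/mol in the median, and by +1.0 kcal/mol to +3.6 kcal/mol in eight of ten; this step is one of the counted; it lies within that span. For a further step that belongs to this class, add 3.0 kcal/mol to the value in the gas phase, and the result estimates that step's barrier in the conductor-like model of acetonitrile; that estimate has a margin of 2.0 kcal/mol, the span's greatest distance from the median; the margin is on the shift alone, not on how true the continuum model is; with 2.0 kcal/mol of margin on 3.0 kcal/mol, eight cases of ten share the sign of the shift, while its size runs from +1.0 kcal/mol to +3.6 kcal/mol. For the step at hand, 44.0 kcal/mol plus 3.0 kcal/mol gives 47.0 kcal/mol, the very value computed in the conductor-like model of acetonitrile, to the tenth; the barrier in the gas phase, left as it is, lies 3.0 kcal/mol from the value computed in the conductor-like model of acetonitrile.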